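How far along its path does the saddle point of this step lie, and how does that place stand among the steps of its class? At the reactant end of the path, before any bond has started to change, two separate molecules are present. The step as drawn is `[CH:9]#[N+:8][NH-:7].c1coc([CH:5]=[O:4])n1>>c1coc([C@@H:5]2[NH:7][N:8]=[CH:9][O:4]2)n1`. As drawn, from left to right, this step is a 1,3-dipolar cycloaddition of a nitrile imine to a carbonyl group.

The nitrile imine is `[CH:9]#[N+:8][NH-:7]`, a chain of three atoms. C9 is its carbon end; it carries one hydrogen and is triple-bonded to N8. N8 stands between the two ends, carries no hydrogen and bears the formal positive charge. N7 is the nitrogen end; it carries one hydrogen and bears the formal negative charge. Beyond these two hydrogens the chain has no substituent. The carbonyl partner is the aldehyde `c1coc([CH:5]=[O:4])n1`. Its carbonyl carbon C5 carries one hydrogen, is double-bonded to O4 and is joined to a carbon of an oxazole ring. That ring carbon lies between the ring oxygen and the ring nitrogen, and the five-membered ring stands directly next to C5. O4 carries no substituent. The other two ring carbons each carry one hydrogen, and none of the ring's own bonds is among those that change.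

Two bonds form. C9-O4 joins the carbon end of the chain to the carbonyl oxygen, and N7-C5 joins the nitrogen end to the carbonyl carbon. C9-N8 drops to a double bond. O4-C5 drops to a single bond. The formal charges of the nitrile imine are gone from the drawn product, which is `c1coc([C@@H:5]2[NH:7][N:8]=[CH:9][O:4]2)n1`. Its new ring has five atoms, in the order C5, N7, N8, C9, O4. N7 keeps its hydrogen. C9 keeps its hydrogen and is double-bonded to N8. C5 keeps its hydrogen and the oxazole ring, and is a stereocentre as drawn.

Counted from the complex of the two partners, the energies are electronic, at B3LYP-D3(BJ)/def2-SVP in the gas phase; how far a bond has come is measured by the share made of its change in Wiberg bond order from end to end of the path. This step's barrier is 13.1 kcal/mol and its reaction energy -38.7 kcal/mol. The saddle point has C9-O4 at 2.07 Å (bond order 0.27) and N7-C5 at 2.17 Å (bond order 0.31). 28%: so far, on the mean, the two forming bonds have come at the saddle point; over 54 steps of the class, computed alike, the median is 26%, and the middle eight tenths run from 25% to 29%: this step lies at the upper edge of that span, within a point of its end. Up to a reaction energy of -42.9 kcal/mol, their median, these steps make up the more downhill half, with saddle points at a median of 26%; the other half at 27%: within a point of each other: in this class the two halves do not part; this step is of the less downhill half. Taken class by class, 154 classes computed alike: the classes' saddle points lie at a median of 26% in the third with the most downhill median reaction energies (-108.0 kcal/mol to -35.0 kcal/mol), 39% in the middle third, 51% in the third at the uphill end (-10.0 kcal/mol to +38.3 kcal/mol); this step's class, at -42.9 kcal/mol, belongs to the first third; for related steps textbooks know this direction, the more downhill the earlier the saddle point, as the Hammond postulate. Within 3 points of the median of this step's class: there lie eight of ten or more of its steps, and so much a next step of the class has to allow for. On the same geometries the more reliable ωB97M-V/def2-TZVP gives this step a reaction energy of -49.3 kcal/mol. At ωB97M-V/def2-TZVP the median reaction energy for this step's class would be about -51 kcal/mol in place of -42.9 kcal/mol.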